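The ring of atoms in which the bonds change can be picked out from the labels of this step, `FC(F)(F)[C:9]#[N+:1][O-:2].CC(=O)/[CH:4]=[CH:5]/C(F)(F)F>>CC(=O)[C@@H:4]1[O:2][N:1]=[C:9](C(F)(F)F)[C@H:5]1C(F)(F)F`: C9, N1 and O2 belong to one molecule, C4 and C5 to the other. At the saddle point these five reacting atoms form a ring. The step drawn here, read from left to right, is a 1,3-dipolar cycloaddition of a nitrile oxide to an alkene.

The nitrile oxide is `FC(F)(F)[C:9]#[N+:1][O-:2]`. C9 is triply bonded to N1, which bears a formal positive charge, and N1 is singly bonded to O2, which bears a formal negative charge. The one substituent on this chain of three atoms is a trifluoromethyl group, and it sits on C9.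

The alkene is `CC(=O)/[CH:4]=[CH:5]/C(F)(F)F`. C4 and C5 are joined by the double bond, and each of them carries one hydrogen. C4 bears an acetyl group, attached through its carbonyl carbon, so the double bond stands next to a ketone. C5 bears a trifluoromethyl group. As drawn, the acetyl group and the trifluoromethyl group are trans across the double bond.

Two bonds form between the molecules. C9-C5 forms, joining the carbon of the nitrile oxide to the alkene carbon that carries the trifluoromethyl group. O2-C4 forms, joining the oxygen of the nitrile oxide to the alkene carbon that carries the acetyl group. C9-N1 drops to a double bond, and C5-C4 drops to a single bond. O2-N1 is drawn as a single bond on both sides of the arrow. As drawn, no bond breaks, and the formal charges on N1 and O2 are absent from the product.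

The product is `CC(=O)[C@@H:4]1[O:2][N:1]=[C:9](C(F)(F)F)[C@H:5]1C(F)(F)F`, a neutral molecule with a five-membered ring that runs from O2 to N1, C9, C5 and C4 and back to O2. C4 and C5 are drawn as stereocentres, each still carrying its hydrogen. Every substituent stays on the atom that bore it in the reactants. The two trifluoromethyl groups therefore stand on the neighbouring ring carbons C9 and C5, and the acetyl group stands on C4, the ring carbon bonded to O2.

Energies are electronic, at B3LYP-D3(BJ)/def2-SVP in the gas phase, counted from the complex of the two partners; how far a bond has come means the share made of its change in Wiberg bond order between the path's two ends. The step has a barrier of 11.3 kcal/mol and a reaction energy of -39.9 kcal/mol. At the saddle point C9-C5 measures 2.19 Å (bond order 0.30) and O2-C4 measures 2.40 Å (bond order 0.19). On the mean the two forming bonds have come 25% of their way at the saddle point; the 1,461 steps of its class computed alike show a median of 26%, eight of ten between 21% and 31%: this step lies inside that span. Halved at the median of their reaction energies, -34.6 kcal/mol, these steps show a median of 24% at the saddle points of the more downhill half and of 29% in the other half: in this class the bonds have come less far at the saddle points of the more downhill steps; this step is of the more downhill half. Three classes, computed alike and ordered by their median reaction energies, each with that median and, behind it, the median of how far the bonds have come at its saddle points: this step's class, 1,461 steps: -34.6 kcal/mol, 26%; a [2+2] cycloaddition of two ketenes to a cyclobutane-1,3-dione, 68 steps: -27.8 kcal/mol, 39%; a Cope rearrangement, 509 steps: -2.0 kcal/mol, 49%. Within 5 points of the median of this step's class: there lie eight of ten or more of its steps, and so much a next step of the class has to allow for; less far the more downhill that next step is. For steps of this kind the more reliable ωB97M-V/def2-TZVP puts the reaction energy about 10 kcal/mol lower than B3LYP-D3(BJ)/def2-SVP does, which would make it about -50 kcal/mol for this step. At ωB97M-V/def2-TZVP the median reaction energy for this step's class would be about -45 kcal/mol in place of -34.6 kcal/mol.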